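`FC(F)[N+:9]([B-:8](F)(F)[CH2:6][CH:3]=[CH2:7])=[CH2:4]`

The bonds I have to deal with are C7-C4 and C6-B8, and the reaction is `FC(F)[N+:9]([B-:8](F)(F)[CH2:6][CH:3]=[CH2:7])=[CH2:4]>>FC(F)[N:9]([B:8](F)F)[CH2:4][CH2:7][CH:3]=[CH2:6]`. C7-C4 forms. C6-B8 breaks. I read the rest off the drawing. N9 carries B8, a double bond to C4, and one varied group. B8 carries two fluorines and the chain C6, C3, C7. C7 is the terminal carbon of that chain, and it bonds to C4. Counting round C4, N9, B8, C6, C3, C7 gives six atoms. C3-C6 rises to a double bond. C7-C3 drops to a single bond. N9-C4 drops to a single bond.

Now the one change. In the difluoromethyl member N9 bears a difluoromethyl group, as in `[CH2:7]=[CH:3][CH2:6][B-:8](F)(F)[N+:9](=[CH2:4])C(F)F`. In the isopropyl member N9 bears an isopropyl group, as in `[CH2:7]=[CH:3][CH2:6][B-:8](F)(F)[N+:9](=[CH2:4])C(C)C`. Nothing else differs. The group sits on N9 itself. N9 is bonded to C4, an end of the new bond, and to B8, an end of the breaking one. I have three questions. What does this change do to the barrier? How far has each bond come at the transition state? What charge sits on C4?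

I need energies now. What follows is electronic energy at ωB97M-V/def2-TZVP on geometries from B3LYP-D3(BJ)/def2-SVP in the gas phase, with each barrier counted from the reactant at its lowest located minimum, wherever nothing else is named. The members are compared by their boat transition states, and the chair ones are left out. I go from the isopropyl group to the difluoromethyl group. The calculation finds that from the isopropyl member to the difluoromethyl member the barrier in electronic energy above the reactant at its lowest located minimum at ωB97M-V/def2-TZVP//B3LYP-D3(BJ)/def2-SVP in the gas phase goes down by 8.0 kcal/mol, from 16.8 kcal/mol to 8.8 kcal/mol.

Now each transition state, one bond at a time. Bond orders are Wiberg bond orders in the IAO basis and charges are IAO charges, at B3LYP-D3(BJ)/def2-SVP. C4 stands next to N9, and I take its new bond, C7-C4. The share of its change in bond order that C7-C4 has made at the transition state of the isopropyl member, 43%, is larger than that at the transition state of the difluoromethyl member, 37%. Then I cross N9 to B8 and take C6-B8. The share of its change in bond order that C6-B8 has made at the transition state of the isopropyl member, 43%, is larger than that at the transition state of the difluoromethyl member, 26%.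

I turn to C4 itself. In the computed structures, the charge on C4 at the transition state of the isopropyl member, -0.11 e, is more negative than that at the transition state of the difluoromethyl member, -0.08 e. And C7, C6 and B8? The two members are about the same in the charge on C7, the charge on C6 and the charge on B8, all at the transition state.

How evenly do the two bonds move in the isopropyl member? C7-C4 and C6-B8 are about equally far along at the transition state of the isopropyl member. Where does each transition state stand on its path? The transition state of the isopropyl member is central, and the transition state of the difluoromethyl member is early.

I still need the end of the step. In the calculation, the reaction energy in electronic energy between the reactant and the product, each at its lowest located minimum at ωB97M-V/def2-TZVP//B3LYP-D3(BJ)/def2-SVP in the gas phase for the isopropyl member, -25.1 kcal/mol, is higher than that for the difluoromethyl member, -35.9 kcal/mol.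

Does the barrier go along with the share of its change that C6-B8 has made?

In this pair the lower barrier in electronic energy above the reactant at its lowest located minimum at ωB97M-V/def2-TZVP//B3LYP-D3(BJ)/def2-SVP in the gas phase goes with the smaller share of its change in bond order that C6-B8 has made at the transition state.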